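In `C[C:7]1=[CH:3][C@@H:9](C2OCCO2)[O:8]1>>C[C:7](/[CH:3]=[CH:9]\C1OCCO1)=[O:8]` a methyl group sits on C7, and a five-membered ring of three carbons and two oxygens sits on C9, joined there through the carbon that lies between its two oxygens. C3 and C9 each carry one hydrogen, and O8 carries nothing beyond its two ring bonds. The step drawn here, read from left to right, is a four-electron ring opening of a 2H-oxete.

What, then, is the reactant? It is a four-membered ring of C7, C3, C9 and O8. Inside that ring C7 and C3 share a double bond, while O8 links C7 to C9 through two single bonds. C9 is the one stereocentre of the molecule as drawn. The five-membered ring on C9 stands unchanged on both sides of the arrow, and its bonds are untouched.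

Which bonds change? All four bonds of the four-membered ring do. O8-C9 breaks. O8-C7 rises to a double bond, and C3-C9 rises to a double bond. C7-C3 drops to a single bond. No pair of atoms that was unbonded in the reactant becomes bonded, and no hydrogen changes place.

What is new in the product, `C[C:7](=[O:8])/[CH:3]=[CH:9]\C1OCCO1`? The four-membered ring is open. C7 is now a ketone carbon, bearing the methyl group, with O8 as its carbonyl oxygen. C3 and C9 now share a cis double bond, and C9 bears the five-membered ring and one hydrogen. The stereocentre at C9 is gone.

Geometries from B3LYP-D3(BJ)/def2-SVP; on them electronic energies in the gas phase, barriers from the reactant at its lowest located minimum. Between B3LYP-D3(BJ)/def2-SVP and ωB97M-V/def2-TZVP this step's barrier moves by +2.5 kcal/mol: from 28.6 kcal/mol to 31.1 kcal/mol. In its class, 206 steps computed alike, the same change comes to +3.3 kcal/mol in the median and to between +2.5 kcal/mol and +4.7 kcal/mol in eight of ten: this step lies at the lower edge of that span. In eight of ten or more of these steps the class's median, added to the barrier at B3LYP-D3(BJ)/def2-SVP, gave the barrier at ωB97M-V/def2-TZVP to within 1.4 kcal/mol: on a next step of the class computed alike allow for that much. This step's own sum, 31.9 kcal/mol, misses its barrier at ωB97M-V/def2-TZVP by 0.8 kcal/mol: within the allowance.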